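On seeing the structures, the forecaster thought straight away of the ring and of its weak link. The step as drawn: `O=[c:9]1[o:3][n:4][c:8](-[c:6]2ccc(-c3cccc(C(F)(F)F)c3)o2)[o:2]1>>O=[C:9]=[O:3].FC(F)(F)c1cccc(-c2cc[c:6]([N:4]=[C:8]=[O:2])o2)c1`. The step drawn here, read from left to right, is a loss of carbon dioxide from a dioxazolone to an isocyanate (the Lossen type).

The left side is one five-membered ring, and its atoms run C9, O3, N4, C8, O2 and back to C9. C9 carries the exocyclic oxygen. C8 carries a furan ring through C6, and that furan ring carries a phenyl ring with a trifluoromethyl group. The right side shows carbon dioxide, made of C9, O3 and the exocyclic oxygen, and an isocyanate in which N4 stands on C6 and C8 links N4 to O2. So C6-N4 forms, and C6-C8, N4-O3 and C9-O2 break.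

The forecaster reasoned that N4-O3 would be the trigger. Stretching it should open the ring, and C9 should let go of O2. The furan carbon C6 should slide from C8 onto N4. It reasoned that all this would happen in one motion, with the cleavage at nitrogen in front and the shift of C6 behind.

For the height of the barrier, the forecaster argued that the cost would come mostly from breaking N4-O3 before the gain of releasing carbon dioxide could be felt. It reasoned that the furan ring would migrate well and trim the barrier slightly. The forecaster judged that the trifluoromethylphenyl group would sit too far from C6 to matter much. The forecaster assumed that a ring like this would need real heating without a catalyst.

At the transition state N4-O3 should already be stretched a long way, and C6-C8 should only have begun to lengthen. The forecaster concluded that the transition state would be central, with one bond mostly broken and the migration only partway.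

Now to the calculation, where energies are given in electronic energy at ωB97M-V/def2-TZVP//B3LYP-D3(BJ)/def2-SVP in the gas phase and a barrier is counted from the reactant at its lowest located minimum, unless something else is named. For this ring it gives a barrier that comes to 43.6 kcal/mol in electronic energy above the reactant at its lowest located minimum at ωB97M-V/def2-TZVP//B3LYP-D3(BJ)/def2-SVP in the gas phase. The blind forecast of 31.0 kcal/mol for the barrier in electronic energy above the reactant at its lowest located minimum at ωB97M-V/def2-TZVP//B3LYP-D3(BJ)/def2-SVP in the gas phase came out 12.6 kcal/mol too low. Across the whole step there is a reaction energy that comes to -40.3 kcal/mol in electronic energy between the separate, relaxed molecules of the two sides at ωB97M-V/def2-TZVP//B3LYP-D3(BJ)/def2-SVP in the gas phase.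

The saddle point itself has a single imaginary frequency of 451i cm-1, and the path has a single stage. Looking at the carbon-carbon bond that has to go, the ring starts with C6-C8 at 1.44 Å at the reactant end of the path and the saddle point has C6-C8 at 1.49 Å at the transition state. The forecast of 1.78 Å for C6-C8 came out 0.29 Å too long. At the nitrogen-oxygen link the ring starts with N4-O3 at 1.41 Å at the reactant end of the path, and the optimised saddle point has N4-O3 at 1.94 Å at the transition state. The forecast of 1.95 Å for N4-O3 came out 0.01 Å too long, which counts as a hit.

The remaining ring bond starts as C9-O2 at 1.38 Å at the reactant end of the path and stands as C9-O2 at 1.99 Å at the transition state. The new contact appears as C6-N4 at 2.09 Å, and the isocyanate has C6-N4 at 1.36 Å at the product end of the path.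

A chemist also wants to see what holds these atoms at that moment, and here by bond order is meant the Wiberg bond order in the IAO basis, by charge the IAO charge, at B3LYP-D3(BJ)/def2-SVP. The two bonds to ring oxygen show a bond order of 0.35 for N4-O3 at the transition state and a bond order of 0.28 for C9-O2. The bond order of N4-O3 at the transition state, 0.35, is smaller than that of C6-C8, 0.90. Two other bonds belong here, with a bond order of 1.45 for C8-O2 at the transition state and a bond order of 1.62 for O3-C9.

The ring oxygens carry charge as well: O3 has -0.21 e on O3 at the reactant end of the path and then -0.32 e on O3 at the transition state. For O2 the pair is -0.29 e on O2 at the reactant end of the path and -0.44 e on O2 at the transition state.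

The motion across the saddle point has its own split: of the stretching of the four forming and breaking bonds in the imaginary mode, N4-O3 makes up 43%. Beside that, of the stretching of the four forming and breaking bonds in the imaginary mode, C9-O2 makes up 35%.

Progress comes bond by bond. N4-O3 has made 65% of its change in bond order at the transition state, and C9-O2 has made 72% of its change in bond order. C6-N4 has made 18% of its change in bond order, and C6-C8 has made 18% of its change in bond order. On average the four forming and breaking bonds stand at 43% of their change in bond order. The blind forecast that the transition state would be central holds: the saddle point is central.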